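Which bonds have to be made and broken, and between which labelled atoms, in `C[C:2]#[N+:4][S-:3].c1coc([C:8]2=[CH:7]CCC2)n1>>C[C:2]1=[N:4][S:3][C@@H:7]2CCC[C@:8]12c1ncco1`?

As drawn, from left to right, this step is a 1,3-dipolar cycloaddition of a nitrile sulfide to an alkene.

C2-C8 and S3-C7 are the two bonds that have to form, and both are new on the product side. C2-C8 joins the carbon end of the nitrile sulfide to one alkene carbon, and S3-C7 joins its sulfur end to the other. No pair of bonded atoms comes apart entirely. One bond of the triple bond drawn between C2 and N4 is gone, leaving C2-N4 a double bond in the product, and C8-C7 drops to a single bond.

The left side holds two molecules. One is the nitrile sulfide, whose chain runs C2, N4, S3, with a formal positive charge on N4, a formal negative charge on S3 and a methyl group on C2. The other is a cyclopentene with an oxazole ring as its substituent. That ring sits on C8 and is attached through its carbon between oxygen and nitrogen, while C7 bears one hydrogen.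

The right side holds one molecule, with no formal charges. It is bicyclic: a new ring of five members, with nitrogen and sulfur side by side, shares an edge with the carbocycle of five members. C7 and C8 are both stereocentres in the product, each drawn with a defined configuration.

Throughout this class two molecules become one; a single level serves throughout, B3LYP-D3(BJ)/def2-SVP in the gas phase, for geometries and harmonic frequencies too; both reaction energies are differences between the separate, relaxed molecules of the two sides, product side less reactant side; each species counts as an ideal gas at 1 atm, 298.15 K. A correction of +16.7 kcal/mol leads from this step's reaction energy of -39.9 kcal/mol in electronic energy to -23.2 kcal/mol in free energy. Two molecules end as one, so free motion has turned into vibration: the entropy term alone comes to +14.2 kcal/mol; zero-point energy and thermal enthalpy make up the other +2.5 kcal/mol of the correction. For the 22,021 computed steps of whatever class in which two molecules become one, the largest with 28 non-hydrogen atoms, the middle one of the corrections is +18.1 kcal/mol; four in five stay between +16.1 kcal/mol and +19.7 kcal/mol; for a step whose class is not counted, that gives: electronic reaction energy plus 18.1 kcal/mol, margin 2.0 kcal/mol. The margin is too narrow for some kinds of joining, though, whose correction is only about 15 kcal/mol. In this class by itself 792 steps are counted: a median correction of +17.5 kcal/mol, with four in five from +16.2 kcal/mol to +18.8 kcal/mol; this step lies inside that range. The reaction energy in free energy of a further step of this class is estimated by its electronic reaction energy plus 17.5 kcal/mol, the margin being 1.3 kcal/mol, as far as that range reaches from the median; a margin here is on the correction alone, not on the reaction energy's own accuracy. On this step, by the count of molecules alone, -39.9 kcal/mol plus 18.1 kcal/mol gives -21.8 kcal/mol, 1.4 kcal/mol from the computed -23.2 kcal/mol: inside the count's margin of 2.0 kcal/mol. The class's rule on this step: -39.9 kcal/mol plus 17.5 kcal/mol gives -22.4 kcal/mol, 0.8 kcal/mol from the computed -23.2 kcal/mol, inside the class's margin of 1.3 kcal/mol; of the two the class's rule lands nearer. With the geometries unchanged, a better level, ωB97M-V/def2-TZVP, gives this step an electronic reaction energy of -48.2 kcal/mol.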